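Question: for the step `F[Si:3](F)(F)[CH2:2]/[CH:9]=[CH:7]/c1ccccc1>>F[Si:3](F)(F)[C@H:7](c1ccccc1)[CH:9]=[CH2:2]`, which bonds change, what sits at the reacting atoms, and where does this step stand in its class?

Si3-C7 has to be made and Si3-C2 has to be broken. The step drawn here, read from left to right, is a 1,3-silyl shift of an allylsilane.

On the left stands `F[Si:3](F)(F)[CH2:2]/[CH:9]=[CH:7]/c1ccccc1`, a three-carbon chain with a trifluorosilyl group at one end and a phenyl ring at the other. C2 is a methylene carbon bonded to Si3, which carries three fluorine atoms. C9 and C7 each carry one hydrogen and are joined by a double bond, with C2 and the phenyl ring drawn trans across it. On the right stands `[CH2:2]=[CH:9][C@@H:7](c1ccccc1)[Si:3](F)(F)F`, in which Si3 is bonded to C7. C7 has four different partners there: Si3, the phenyl ring, C9 and one hydrogen, and it is drawn with one defined configuration. C9 carries one hydrogen, and C2 is now a methylene end. C2-C9 rises to a double bond and C9-C7 drops to a single bond. On the left the double bond stands next to the phenyl ring; on the right it stands one carbon removed from the ring, and the ring and the silicon share C7.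

The geometries come from B3LYP-D3(BJ)/def2-SVP and stay the same at both levels; a reaction energy is the difference between the reactant and the product, each at its lowest located minimum; all energies are electronic energies in the gas phase. The reaction energy of this step is 8.2 kcal/mol at B3LYP/def2-SVP, 5.6 kcal/mol at B3LYP-D3(BJ)/def2-SVP: a shift of -2.6 kcal/mol. Among the 227 steps counted for this class, the median shift is -2.0 kcal/mol and eight of ten fall between -2.8 kcal/mol and -0.7 kcal/mol; this step, one of those counted, lies inside that span. For a further step in this class, take 2.0 kcal/mol off the value at B3LYP/def2-SVP, and the result estimates that step's reaction energy at B3LYP-D3(BJ)/def2-SVP, allowing 1.3 kcal/mol, that span's farthest reach from its median; what the margin covers is the shift's spread among the counted steps, not the error of either level. For this step the rule yields 8.2 kcal/mol less 2.0 kcal/mol, that is 6.2 kcal/mol, against 5.6 kcal/mol at B3LYP-D3(BJ)/def2-SVP; the two values lie 0.6 kcal/mol apart, inside the margin.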